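The bonds to be made and broken go by the atom labels of the reaction `C=CC[C@@H]1C[C@H:9]2[CH:1]=[N:4][C@@H:3]1[N:7]=[N:5]2>>C=CC[C@@H]1C[CH:9]=[CH:1][N:4]=[CH:3]1.[N:5]#[N:7]`. As drawn, from left to right, this step is a retro-Diels-Alder loss of dinitrogen from the bicyclic adduct of an azine and an alkene. C9-N5 and N7-C3 are the two bonds that break, and no pair of atoms unbonded in the reactant is bonded on the product side. The reactant is a bicyclic molecule with C9 and C3 as its bridgeheads, joined by three bridges of two atoms each, and each of its three rings has six members. One bridge is C1 and N4, double-bonded to each other, with C1 on C9 and N4 on C3. A second is N5 and N7, also double-bonded to each other, with N5 on C9 and N7 on C3. The third is a methylene carbon on C9 and a ring carbon on C3, and that ring carbon bears an allyl group. C9, C1 and C3 each carry one hydrogen, and N4 carries none. One product is dinitrogen, made up of N5 and N7, in which N5-N7 rises to a triple bond. The other product is a monocyclic molecule whose six-membered ring consists of five carbons and N4. In it, C9-C1 rises to a double bond, C3-N4 rises to a double bond, and N4-C1 drops to a single bond. Reaction energies are differences between the separate, relaxed molecules of the two sides; both levels are run on one set of geometries, from B3LYP-D3(BJ)/def2-SVP; electronic energies in the gas phase are used throughout. This step's reaction energy is -34.8 kcal/mol at M06-2X/def2-TZVP and -33.0 kcal/mol at ωB97M-V/def2-TZVP; that is a shift of +1.8 kcal/mol. Over 538 counted steps of this class, shifts run from +1.8 kcal/mol to +2.5 kcal/mol in eight cases of ten, with a median of +2.1 kcal/mol; among those counted, this step lies at the lower end of that span. With a further step of this class in hand, the reaction energy at ωB97M-V/def2-TZVP is estimated as the one at M06-2X/def2-TZVP plus 2.1 kcal/mol, usually to within 0.4 kcal/mol, as far as that span reaches from the median; it is the shift's spread that the margin measures: how near either level comes to the true value is another matter. Worked on this step, -34.8 kcal/mol plus 2.1 kcal/mol makes -32.7 kcal/mol, where ωB97M-V/def2-TZVP gives -33.0 kcal/mol, 0.3 kcal/mol away, inside the margin.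

How often such an estimate holds was counted on some computed cases of the class; for further cases it may hold less often.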